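Notes to self, structures first. The azide `Cc1ccc([N:6]=[N+:1]=[N-:8])cc1` carries an aryl ring on N6, with a methyl group para on that ring; N1 is the middle nitrogen and N8 is the free end. The alkyne `Cl[C:7]#[CH:4]` has chlorine on C7 and hydrogen on C4. The whole step as drawn is `Cc1ccc([N:6]=[N+:1]=[N-:8])cc1.Cl[C:7]#[CH:4]>>Cc1ccc(-[n:6]2[n:1][n:8][c:7](Cl)[cH:4]2)cc1`. Two bonds form: N6-C4 and N8-C7. The drawn product holds a ring of five atoms.

The step drawn here, read from left to right, is a 1,3-dipolar cycloaddition of an azide to an alkyne.

The forecaster reasoned that both partners must distort, with the azide bending at N1 and the alkyne at both carbons. To the forecaster, chlorine would lower the empty orbital of the alkyne and help somewhat. The forecaster thought the methyl group would slightly raise the filled orbital of the azide, which should help in the same direction. The forecaster also expected an exothermic step. It reasoned that turning pi bonds into sigma bonds should release energy, and it thought the triazole ring should add stabilisation. It assumed the chloro substituent would change little.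

Convention for what comes: the setting, unless another is named: electronic energy, ωB97M-V/def2-TZVP//B3LYP-D3(BJ)/def2-SVP, the gas phase, with a barrier measured from the separated molecules. The calculation finds a barrier that comes to 21.3 kcal/mol above the separated molecules, in electronic energy at ωB97M-V/def2-TZVP//B3LYP-D3(BJ)/def2-SVP in the gas phase. The blind forecast of 22.0 kcal/mol for the barrier in electronic energy above the separated molecules at ωB97M-V/def2-TZVP//B3LYP-D3(BJ)/def2-SVP in the gas phase was 0.7 kcal/mol too high, which counts as a hit.

Now the kinds of energy, starting from that bare electronic value. Zero-point energy brings a barrier that comes to 21.7 kcal/mol above the separated molecules, in electronic energy with zero-point energy at ωB97M-V/def2-TZVP//B3LYP-D3(BJ)/def2-SVP in the gas phase. Enthalpy brings a barrier that comes to 21.3 kcal/mol above the separated molecules, in enthalpy at ωB97M-V/def2-TZVP//B3LYP-D3(BJ)/def2-SVP in the gas phase. The free energy of activation is the free-energy gap between the saddle point and the starting molecules, the quantity that governs how fast the step runs. The harmonic treatment gives a barrier that comes to 31.9 kcal/mol above the separated molecules, in free energy (harmonic, 1 atm) at ωB97M-V/def2-TZVP//B3LYP-D3(BJ)/def2-SVP in the gas phase. The low-mode treatment gives a barrier that comes to 32.9 kcal/mol above the separated molecules, in free energy (low modes after Grimme, 1 atm) at ωB97M-V/def2-TZVP//B3LYP-D3(BJ)/def2-SVP in the gas phase. With the standard state changed, the harmonic treatment yields a barrier that comes to 30.0 kcal/mol above the separated molecules, in free energy (harmonic, 1 M) at ωB97M-V/def2-TZVP//B3LYP-D3(BJ)/def2-SVP in the gas phase. The low-mode treatment then yields a barrier that comes to 31.0 kcal/mol above the separated molecules, in free energy (low modes after Grimme, 1 M) at ωB97M-V/def2-TZVP//B3LYP-D3(BJ)/def2-SVP in the gas phase. For the geometry's own level, the barrier, counted from the separated molecules, rises by 11.6 kcal/mol when free energy (low modes after Grimme, 1 atm) takes the place of electronic energy at B3LYP-D3(BJ)/def2-SVP in the gas phase.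

Same geometries, other levels: the barrier in electronic energy above the separated molecules in the gas phase, always with the saddle point and the minima on both sides as optimised at B3LYP-D3(BJ)/def2-SVP, comes to 16.2 kcal/mol at B3LYP-D3(BJ)/def2-SVP, 19.0 kcal/mol at B3LYP-D3(BJ)/def2-TZVP, 19.4 kcal/mol at M06-2X/6-31G(d) and 21.3 kcal/mol at ωB97M-V/def2-TZVP. Taken one at a time, in electronic energy in the gas phase, the change from B3LYP-D3(BJ)/def2-SVP to B3LYP-D3(BJ)/def2-TZVP//B3LYP-D3(BJ)/def2-SVP raises the barrier, counted from the separated molecules, by 2.8 kcal/mol. Next, in electronic energy in the gas phase, the change from B3LYP-D3(BJ)/def2-SVP to M06-2X/6-31G(d)//B3LYP-D3(BJ)/def2-SVP raises the barrier, counted from the separated molecules, by 3.2 kcal/mol.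

Solvent models come last, one at a time. First, going from the gas phase to a conductor-like polarizable continuum model of acetonitrile at B3LYP-D3(BJ)/def2-SVP, in electronic energy, moves the barrier, counted from the separated molecules, by 0.9 kcal/mol: the two values count as about the same. Second, going from the gas phase to the SMD (solvation model based on density) continuum model of acetonitrile at B3LYP-D3(BJ)/def2-SVP, in electronic energy, moves the barrier, counted from the separated molecules, by 0.7 kcal/mol: the two values count as about the same. Third, going from the gas phase to a conductor-like polarizable continuum model of toluene at B3LYP-D3(BJ)/def2-SVP, in electronic energy, moves the barrier, counted from the separated molecules, by 0.6 kcal/mol: the two values count as about the same. Fourth, going from the gas phase to the SMD (solvation model based on density) continuum model of toluene at B3LYP-D3(BJ)/def2-SVP, in electronic energy, moves the barrier, counted from the separated molecules, by 1.0 kcal/mol: the two values count as about the same.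

Where the step leads is the triazole `Cc1ccc(-n2cc(Cl)nn2)cc1`. The path shows a reaction energy that comes to -73.4 kcal/mol between the minima at the two ends of the path, in electronic energy at ωB97M-V/def2-TZVP//B3LYP-D3(BJ)/def2-SVP in the gas phase. The geometry's own level shows a reaction energy that comes to -70.6 kcal/mol between the minima at the two ends of the path, in electronic energy at B3LYP-D3(BJ)/def2-SVP in the gas phase. The two sides show a reaction energy that comes to -76.5 kcal/mol between the separate, relaxed molecules of the two sides, in electronic energy at ωB97M-V/def2-TZVP//B3LYP-D3(BJ)/def2-SVP in the gas phase. The blind forecast of -52.0 kcal/mol for the reaction energy in electronic energy between the separate, relaxed molecules of the two sides at ωB97M-V/def2-TZVP//B3LYP-D3(BJ)/def2-SVP in the gas phase was 24.5 kcal/mol too high.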